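`[CH:6]#[N+:5][S-:8].CC/[CH:1]=[CH:2]/C=O`

The question is what an ethyl group in place of the hydrogen on C6 does to the addition of a nitrile sulfide to an enal. In `[CH:6]#[N+:5][S-:8]`, C6 carries a hydrogen, N5 stands next to it and S8 sits at the other end. In `CC/[CH:1]=[CH:2]/C=O`, C1 carries an ethyl group and C2 carries the aldehyde group. The ethyl member starts from `CC[C:6]#[N+:5][S-:8]`, with an ethyl group on C6 and the same enal. Drawn as a reaction, the hydrogen member is `[CH:6]#[N+:5][S-:8].CC/[CH:1]=[CH:2]/C=O>>CC[C@H:1]1[S:8][N:5]=[CH:6][C@@H:2]1C=O`. C6-C2 and S8-C1 are the two bonds that form, C2-C1 drops to a single bond, and C6-N5 drops to a double bond. The varied group thus sits directly on an atom that gains a bond.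

The forecaster reasoned that the ethyl group would lift the filled orbital of the dipole and that this would help the addition. The forecaster argued that the ethyl group would have to lean toward C2 and that bending C6 out of linearity would need extra distortion. The forecaster judged that these costs would outweigh the electronic gain. The forecaster concluded that the hydrogen member would have the lower barrier, and that a definite gap would separate the two.

Energies are given in electronic energy at ωB97M-V/def2-TZVP//B3LYP-D3(BJ)/def2-SVP in the gas phase, unless something else is named, and a barrier is counted from the separated molecules. The blind forecast that the hydrogen member would have the lower barrier does not hold: the barrier in electronic energy above the separated molecules at ωB97M-V/def2-TZVP//B3LYP-D3(BJ)/def2-SVP in the gas phase for the hydrogen member, 6.3 kcal/mol, is higher than that for the ethyl member, 4.2 kcal/mol. As to the size of the difference, the blind forecast of 1.5 kcal/mol for the gap by which the hydrogen member would lie below the other, both barriers taken in electronic energy above the separated molecules at ωB97M-V/def2-TZVP//B3LYP-D3(BJ)/def2-SVP in the gas phase, came out 3.6 kcal/mol too large. In the calculation, the barrier in electronic energy above the separated molecules at ωB97M-V/def2-TZVP//B3LYP-D3(BJ)/def2-SVP in the gas phase of the ethyl member lies 2.1 kcal/mol below that of the hydrogen member. For comparison, the barrier in electronic energy above the separated molecules at B3LYP-D3(BJ)/def2-SVP in the gas phase for the hydrogen member, 2.4 kcal/mol, is higher than that for the ethyl member, -0.3 kcal/mol.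

The ethyl group stands on C6. The bond to ask about next is C6-C2. At the saddle points, C6-C2 at the transition state of the hydrogen member, 2.24 Å, is shorter than that bond at the transition state of the ethyl member, 2.28 Å. The bond orders are of Wiberg's kind, in the IAO basis, at B3LYP-D3(BJ)/def2-SVP. On that measure, the share of its change in bond order that C6-C2 has made at the transition state of the hydrogen member, 26%, and that at the transition state of the ethyl member, 27%, are about the same.

The other forming bond is S8-C1, at the opposite end of the dipole from the varied group. S8-C1 at the transition state of the hydrogen member, 2.74 Å, is longer than that bond at the transition state of the ethyl member, 2.55 Å. Its progress is the next point: the share of its change in bond order that S8-C1 has made at the transition state of the ethyl member, 37%, is larger than that at the transition state of the hydrogen member, 29%. Within the hydrogen member, at the transition state of the hydrogen member, S8-C1 and C6-C2 are about equally far along. The transition state is early in both members.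

At the end of the step, the reaction energy in electronic energy between the separate, relaxed molecules of the two sides at ωB97M-V/def2-TZVP//B3LYP-D3(BJ)/def2-SVP in the gas phase for the ethyl member, -46.1 kcal/mol, is higher than that for the hydrogen member, -48.4 kcal/mol.

Does the S8-C1 distance at the transition state go along with the barrier here?

In this pair the lower barrier in electronic energy above the separated molecules at ωB97M-V/def2-TZVP//B3LYP-D3(BJ)/def2-SVP in the gas phase goes with the shorter S8-C1 distance at the transition state.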